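`C[C@@H:2]([C:4](C1CC1)=[O:3])[Si:6](C)(C)C`

The drawing puts a methyl group, a hydrogen and a trimethylsilyl group on C2, and next to C2 stands the carbonyl carbon C4, which bears a cyclopropyl ring of three carbons: `C[C@@H:2]([C:4](C1CC1)=[O:3])[Si:6](C)(C)C>>C/[CH:2]=[C:4](\C1CC1)[O:3][Si:6](C)(C)C`. The step drawn here, read from left to right, is a 1,3-shift of a silyl group from carbon to oxygen. The molecule on the left is a ketone, `C[C@@H:2]([C:4](=[O:3])C1CC1)[Si:6](C)(C)C`. Its C2 carries four different groups: the methyl group, the hydrogen, the silicon Si6 with its three methyl groups, and the carbonyl carbon C4. The drawing gives C2 a defined configuration as a stereocentre. O3 is the carbonyl oxygen, double-bonded to C4 and bonded to no other atom. The molecule on the right is a silyl enol ether, `C/[CH:2]=[C:4](/[O:3][Si:6](C)(C)C)C1CC1`. Its new bond is Si6-O3, and O3 now links C4 to the silicon. The bond Si6-C2 is gone, and C2 now has three partners: the methyl group, the hydrogen and C4. C2-C4 rises to a double bond. C4-O3 drops to a single bond. The stereocentre at C2 is gone as well. The new double bond has a defined geometry as drawn, with the methyl group on C2 and the cyclopropyl ring on C4 on the same side.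

Electronic energies in the gas phase are used throughout; both levels are run on one set of geometries, from B3LYP-D3(BJ)/def2-SVP; reaction energies are differences between the reactant and the product, each at its lowest located minimum. From M06-2X/def2-TZVP to ωB97M-V/def2-TZVP this step's reaction energy goes from -10.1 kcal/mol to -7.6 kcal/mol; the shift is +2.5 kcal/mol. Among the 203 steps counted for this class, the shift has its median at +2.9 kcal/mol; +2.5 kcal/mol to +3.4 kcal/mol holds eight of ten; this step is among those counted and lies at the lower end of that span. For a further step in this class, its reaction energy at M06-2X/def2-TZVP plus 2.9 kcal/mol stands for the one at ωB97M-V/def2-TZVP, usually to within 0.5 kcal/mol (how far the span above reaches from its median); what the margin covers is the shift's spread among the counted steps, not the error of either level. Worked on this step, -10.1 kcal/mol plus 2.9 kcal/mol makes -7.2 kcal/mol, where ωB97M-V/def2-TZVP gives -7.6 kcal/mol; the difference, 0.4 kcal/mol, is inside the margin.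

How often such an estimate holds was counted on some computed cases of the class; for further cases it may hold less often.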